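`C[S@@:6]([CH2:3][C:2](C(=O)C(F)(F)F)=[CH2:4])=[O:7]`

S6 carries a methyl group and the oxygen O7. The methylene C3 links S6 to C2. C2 carries the trifluoroacetyl group and a double bond to the methylene end C4. The step as drawn is `C[S@@:6]([CH2:3][C:2](C(=O)C(F)(F)F)=[CH2:4])=[O:7]>>C[S:6][O:7][CH2:4][C:2](C(=O)C(F)(F)F)=[CH2:3]`. C4-O7 forms and C3-S6 breaks; C2-C3 rises to a double bond, C4-C2 drops to a single bond and S6-O7 drops to a single bond. The reacting atoms form a ring of five atoms at the transition state.

As drawn, from left to right, this step is a [2,3]-sigmatropic rearrangement of an allylic sulfoxide or selenoxide (the Mislow-Evans type).

The forecaster reasoned that no charges would be created and no fragments would separate. It expected the barrier to be governed mainly by the cost of the cyclic array and of partly breaking a fairly weak carbon-sulfur bond. The forecaster argued that the trifluoroacetyl group would make C4 electrophilic. It expected the sulfinyl oxygen to add there with a somewhat easier approach than at an unactivated alkene. The forecaster concluded that the barrier should be a little lowered on that account. At the two ends of the step it expected the alkene part to be essentially balanced. The forecaster reasoned that the energy balance would rest on trading a sulfur-oxygen double bond and a carbon-sulfur bond for a sulfur-oxygen single bond and a carbon-oxygen bond. It assumed that the sulfoxide would be the stabler partner. The forecaster judged that the acyl group would do little to tip that balance and that the step should be modestly uphill.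

Unless something else is named, an energy here is an electronic energy at ωB97M-V/def2-TZVP on geometries from B3LYP-D3(BJ)/def2-SVP in the gas phase, and a barrier is counted from the reactant at its lowest located minimum. The calculation assigns the saddle point a 19.8 kcal/mol barrier in electronic energy above the reactant at its lowest located minimum at ωB97M-V/def2-TZVP//B3LYP-D3(BJ)/def2-SVP in the gas phase. The blind forecast of 22.0 kcal/mol for the barrier in electronic energy above the reactant at its lowest located minimum at ωB97M-V/def2-TZVP//B3LYP-D3(BJ)/def2-SVP in the gas phase lies 2.2 kcal/mol over the calculated value.

What does this barrier become as further terms enter? Vibrations come in with a 19.1 kcal/mol barrier in electronic energy with zero-point energy above the reactant at its lowest located minimum at ωB97M-V/def2-TZVP//B3LYP-D3(BJ)/def2-SVP in the gas phase. The enthalpy of activation is the heat content of the transition state minus that of the reactant, with zero-point and thermal terms included. Its value appears as an 18.9 kcal/mol barrier in enthalpy above the reactant at its lowest located minimum at ωB97M-V/def2-TZVP//B3LYP-D3(BJ)/def2-SVP in the gas phase. The harmonic treatment then yields a 19.0 kcal/mol barrier in free energy (harmonic, 1 atm) above the reactant at its lowest located minimum at ωB97M-V/def2-TZVP//B3LYP-D3(BJ)/def2-SVP in the gas phase. Treating the low modes after Grimme gives a 19.1 kcal/mol barrier in free energy (low modes after Grimme, 1 atm) above the reactant at its lowest located minimum at ωB97M-V/def2-TZVP//B3LYP-D3(BJ)/def2-SVP in the gas phase. The change of standard state leaves a 19.1 kcal/mol barrier in free energy (low modes after Grimme, 1 M) above the reactant at its lowest located minimum at ωB97M-V/def2-TZVP//B3LYP-D3(BJ)/def2-SVP in the gas phase.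

There remains the starting point of the count. Back in electronic energy, the count can also start at the minimum at the reactant end of the path, which gives a 21.4 kcal/mol barrier in electronic energy above the minimum at the reactant end of the path at ωB97M-V/def2-TZVP//B3LYP-D3(BJ)/def2-SVP in the gas phase.

Now to where the step leads. The path has a reaction energy of 4.4 kcal/mol in electronic energy between the minima at the two ends of the path at ωB97M-V/def2-TZVP//B3LYP-D3(BJ)/def2-SVP in the gas phase. The step shows a reaction energy of -6.5 kcal/mol in electronic energy between the minima at the two ends of the path at B3LYP-D3(BJ)/def2-SVP in the gas phase. The two sides have a reaction energy of 0.1 kcal/mol in electronic energy between the separate, relaxed molecules of the two sides at ωB97M-V/def2-TZVP//B3LYP-D3(BJ)/def2-SVP in the gas phase. The blind forecast of 5.0 kcal/mol for the reaction energy in electronic energy between the separate, relaxed molecules of the two sides at ωB97M-V/def2-TZVP//B3LYP-D3(BJ)/def2-SVP in the gas phase lies 4.9 kcal/mol over the calculated value.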